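I start with the ring of atoms where the bonds change, and in `C[S@@:6](=[O:9])[S:8][CH2:4]c1ncco1>>C[S:6][OH:9].c1coc([CH:4]=[S:8])n1` the saddle point has five reacting atoms in that ring: H4, C4, S8, S6 and O9. As drawn, from left to right, this step is a syn elimination of a thiosulfinate over five centres, giving a thiocarbonyl compound and a sulfenic acid.

Take the starting material `C[S@@:6](=[O:9])[S:8][CH2:4]c1ncco1` atom by atom. A methyl group is bonded to S6, which also carries O9 and is joined to S8. S8 is joined to C4, a carbon that carries H4 and the oxazole ring. On the way to the products, the H4-C4 bond breaks, the H4-O9 bond forms and the S8-S6 bond breaks. C4-S8 rises to a double bond, and S6-O9 drops to a single bond. That leaves two molecules: `CSO`, the sulfenic acid, and `S=Cc1ncco1`, the thiocarbonyl compound.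

The saddle point and the minima on both sides were optimised at B3LYP-D3(BJ)/def2-SVP, and every other level here is a single point on those geometries. How high is the barrier at the level of the geometries? What do the other two levels give for it? And what do all three give for the energy between the two sides?

What follows is electronic energy at B3LYP-D3(BJ)/def2-SVP in the gas phase wherever nothing else is named, with each barrier counted from the reactant at its lowest located minimum. For the step as drawn, the calculation arrives at a 17.5 kcal/mol barrier in electronic energy above the reactant at its lowest located minimum at B3LYP-D3(BJ)/def2-SVP in the gas phase. The single point that shares the basis set of the geometries carries a 16.5 kcal/mol barrier in electronic energy above the reactant at its lowest located minimum at B3LYP/def2-SVP//B3LYP-D3(BJ)/def2-SVP in the gas phase. The remaining level yields a 26.9 kcal/mol barrier in electronic energy above the reactant at its lowest located minimum at ωB97X-D/def2-TZVP//B3LYP-D3(BJ)/def2-SVP in the gas phase.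

Now for the two sides of the equation, taken in the same order of levels. The starting point here is a reaction energy in electronic energy between the separate, relaxed molecules of the two sides at B3LYP-D3(BJ)/def2-SVP in the gas phase that comes to 16.2 kcal/mol. Next stands a reaction energy in electronic energy between the separate, relaxed molecules of the two sides at B3LYP/def2-SVP//B3LYP-D3(BJ)/def2-SVP in the gas phase that comes to 9.2 kcal/mol. The last of the three is a reaction energy in electronic energy between the separate, relaxed molecules of the two sides at ωB97X-D/def2-TZVP//B3LYP-D3(BJ)/def2-SVP in the gas phase that comes to 22.2 kcal/mol.

That leaves the shift in the barrier for the step. Set against B3LYP-D3(BJ)/def2-SVP, ωB97X-D/def2-TZVP//B3LYP-D3(BJ)/def2-SVP raises the barrier, counted from the reactant at its lowest located minimum, by 9.4 kcal/mol, both in electronic energy in the gas phase.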